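`C[C:5](=O)[N:7](C)/[C:2](C)=[N:9]/c1ccc([N+](=O)[O-])cc1`

Two bonds have to be made and broken, C5-N9 and C5-N7, in this reaction: `C[C:5](=O)[N:7](C)/[C:2](C)=[N:9]/c1ccc([N+](=O)[O-])cc1>>C[C:5](=O)[N:9](c1ccc([N+](=O)[O-])cc1)/[C:2](C)=[N:7]/C`

The step drawn here, read from left to right, is a 1,3-shift of an acyl group between the two nitrogens of an amidine.

What is the reactant? Its central carbon, C2, bears a methyl group, a single bond to N7 and a double bond to N9. N7 also bears a methyl group and an acetyl group, whose carbonyl carbon is C5. N9 also bears a benzene ring, and that ring carries a nitro group at the position opposite N9.

Which atom changes partner? C5 passes from N7 to N9: C5-N7 breaks and C5-N9 forms. N7 and N9 are both bonded to C2, and this one atom links the old partner of C5 to the new one.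

What becomes of the bonds at C2? N7-C2 rises to a double bond, and C2-N9 drops to a single bond.

How does the product read? N9 is bonded to three carbons: C2, C5 and a carbon of the benzene ring. N7 is bonded to two carbons, C2 and its methyl carbon.

The zero of every barrier is the reactant at its lowest located minimum; nothing was optimised in a solvent model: the gas-phase geometries are kept, and the energy in such a model is computed on them as they are; every barrier here is an electronic energy at B3LYP-D3(BJ)/def2-SVP.

For this step the calculation gives a barrier of 30.3 kcal/mol in the gas phase and of 28.5 kcal/mol in a conductor-like polarizable continuum model of toluene, a shift of -1.8 kcal/mol with the change of medium.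

Taking the 86 counted steps of the class together, this change of medium moves the barrier by -1.1 kcal/mol in the median; -2.0 kcal/mol to -0.4 kcal/mol covers eight of ten steps; this step is one of the counted; it lies within that span.

Where a further step of this class comes in, take 1.1 kcal/mol off its barrier in the gas phase to estimate the one in the conductor-like model of toluene; the margin that goes with the estimate is 0.9 kcal/mol (so far does the span reach from its median); such a margin leaves the continuum model's own error aside; at 0.9 kcal/mol the margin is over half of the median's 1.1 kcal/mol: the rule says which way the barrier shifts rather than how far.

For the step at hand, 30.3 kcal/mol less 1.1 kcal/mol gives 29.2 kcal/mol, and the calculation in the conductor-like model of toluene has 28.5 kcal/mol; the two lie 0.7 kcal/mol apart, inside the margin; had nothing been taken off, 1.8 kcal/mol would lie between the two.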